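Start with the groups on the reacting atoms in `COC(=O)[c:8]1c(=O)o[cH:2][cH:6][cH:9]1.Cl[CH:1]=[CH2:5]>>COC(=O)[C@@:8]12C(=O)O[C@@H:2]([CH:6]=[CH:9]1)[C@H:1](Cl)[CH2:5]2`: C8 carries the ester group and sits next to the ring carbonyl, C2 carries the ring oxygen, C1 carries the chlorine, and C5 is a bare methylene end. The step drawn here, read from left to right, is a Diels-Alder reaction of a 2-pyrone with an alkene. The pyrone ring has six atoms, and the four carbons C8, C9, C6 and C2 form an unbroken chain in it. Two bonds form, C8-C5 and C2-C1. C5-C1, C8-C9 and C2-C6 drop to single bonds, and C9-C6 rises to a double bond. The lactone stays in the product as a bridge.

The forecaster reasoned, mistakenly, that the ester group would make C8 the most electrophilic end of the diene, when an acceptor on C8 in fact makes the far end, C2, the more electrophilic one. It reasoned that the chlorine would push density toward C5 and leave C1 the poorer end. The forecaster concluded that C8-C5 should run ahead of C2-C1. It expected C2-C1 to complete later on the same descent. The forecaster judged that vinyl chloride would be a weak partner for this ring. It thought that the ring would have to give up some of the stabilisation of its conjugated lactone. The forecaster reasoned that a moderately exothermic reaction should have a central transition state. It expected a path in one stage, with no intermediate on the way.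

Now the path, taken from the reactant end. Here the level is B3LYP-D3(BJ)/def2-SVP in the gas phase, energies are told in electronic energy and a barrier is measured from the complex of the two partners, save where something else is named. Bond orders are Wiberg bond orders in the IAO basis. The two atom pairs to watch are C8-C5 and C2-C1, and in the calculation the point at 3% of the stretch of the path in which the bonds change has an electronic energy at B3LYP-D3(BJ)/def2-SVP in the gas phase of 12.2 kcal/mol above the complex of the two partners, with 2.62 Å for C8-C5 (bond order 0.06), 2.67 Å for C2-C1 (0.05).

Where does the transition state lie? The transition state lies at 48% of the stretch of the path in which the bonds change. The blind forecast that the transition state would be central holds: early or late is judged here by the bond orders: on average the two forming bonds have come 40% of their way at the transition state (early under 40%, late over 60%), which makes it central; the place on the way, in per cent of the stretch, is a second measure.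

How high is the barrier? The climb comes out as a 28.1 kcal/mol barrier at ωB97M-V/def2-TZVP//B3LYP-D3(BJ)/def2-SVP in the gas phase, in electronic energy, above the complex of the two partners, beside a 26.3 kcal/mol barrier at B3LYP-D3(BJ)/def2-SVP in the gas phase, in electronic energy, above the complex of the two partners. The blind forecast of 24.0 kcal/mol for the barrier in electronic energy above the complex of the two partners at B3LYP-D3(BJ)/def2-SVP in the gas phase was 2.3 kcal/mol too low.

How far along are the two new bonds at the transition state? C2-C1 and C8-C5 are about equally far along at the transition state.

Do C8-C5 and C2-C1 change together or one after the other? C8-C5 reaches half of its change at 55% of the stretch of the path in which the bonds change, and C2-C1 reaches half of its change at 53% of that stretch. As for the sequence, the blind forecast that C8-C5 would change before C2-C1 along the path stays open: the calculation does not settle it.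

For the atom pairs C8-C5 and C2-C1 themselves, the point at 49% of the stretch of the path in which the bonds change has an electronic energy at B3LYP-D3(BJ)/def2-SVP in the gas phase of 26.2 kcal/mol above the complex of the two partners, with 2.21 Å for C8-C5 (bond order 0.40), 2.15 Å for C2-C1 (0.42). From the point at 49% of that stretch the energy has 43.8 kcal/mol yet to fall to the minimum at the product end of the path. The calculation gives a reaction energy of -17.6 kcal/mol at B3LYP-D3(BJ)/def2-SVP in the gas phase, in electronic energy, between the minima at the two ends of the path. The blind forecast that the path would run in one stage holds: the path runs in one stage. With the geometries unchanged, a better level, ωB97M-V/def2-TZVP, gives this step a reaction energy of -25.5 kcal/mol.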